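In `C=C/[CH:2]=[CH:8]\[CH:6]=[CH:5]/[CH2:3]Cc1ccccc1>>C=C[CH2:2]/[CH:8]=[CH:6]\[CH:5]=[CH:3]\Cc1ccccc1` one bond has to break and one has to form: H3-C3 breaks and H3-C2 forms. H3 leaves C3 and arrives at C2, at the far end of the chain C3, C5, C6, C8, C2. Along that chain C3-C5 rises to a double bond, C6-C8 rises to a double bond, C5-C6 drops to a single bond and C8-C2 drops to a single bond.

The reactant of that step, `C=C/[CH:2]=[CH:8]\[CH:6]=[CH:5]/[CH2:3]Cc1ccccc1`, carries a benzyl group on C3. Its partner in this comparison, `C=C/[CH:2]=[CH:8]\[CH:6]=[CH:5]/[CH2:3]C1CCC1`, carries a cyclobutyl group on C3. Nothing else differs. C3 is an atom that loses a bond, the bond to H3, and the varied group sits directly on it.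

What has to be known? Does a group on that carbon change the height of the barrier at all? Does it change the transition state? Does it reach the end of the step? A barrier means nothing until its terms are stated: unless something else is named, an energy here is an electronic energy at ωB97M-V/def2-TZVP on geometries from B3LYP-D3(BJ)/def2-SVP in the gas phase and a barrier is counted from the reactant at its lowest located minimum. For this pair of reactions the calculation finds that from the cyclobutyl member to the benzyl member the barrier in electronic energy above the reactant at its lowest located minimum at ωB97M-V/def2-TZVP//B3LYP-D3(BJ)/def2-SVP in the gas phase goes up by 1.2 kcal/mol, from 41.9 kcal/mol to 43.1 kcal/mol.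

Two barriers leave the saddle point itself unseen, and a sceptic wants to look there. The group stands on C3. The next bond to ask about is H3-C3, then H3-C2. How long is each of them with the benzyl group in place? H3-C2 at the transition state of the benzyl member, 1.47 Å, is longer than H3-C3, 1.43 Å. And with the cyclobutyl group in its place? H3-C2 at the transition state of the cyclobutyl member, 1.49 Å, is longer than H3-C3, 1.43 Å.

Distances are one thing; how far each bond has come is another, and that needs its scale named: the bond orders are of Wiberg's kind, in the IAO basis, at B3LYP-D3(BJ)/def2-SVP. Have H3-C3 and H3-C2 come as far with one group as with the other, and do the bonds change as evenly? Side by side, the two members are about the same in the H3-C2 distance, the H3-C3 distance, the mean share of their change in bond order that the two forming and breaking bonds have made and the synchronicity, all at the transition state. Where on the path does the saddle point stand? In the optimised structures, the transition state is central in both members.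

What remains to be known is where the step ends. The products are `C=C[CH2:2]/[CH:8]=[CH:6]\[CH:5]=[CH:3]\Cc1ccccc1` and `C=C[CH2:2]/[CH:8]=[CH:6]\[CH:5]=[CH:3]\C1CCC1`, and in each C2 now carries the former H3. What separates each of them from its reactant? The reaction energy in electronic energy between the reactant and the product, each at its lowest located minimum at ωB97M-V/def2-TZVP//B3LYP-D3(BJ)/def2-SVP in the gas phase for the cyclobutyl member, 2.6 kcal/mol, is lower than that for the benzyl member, 4.1 kcal/mol.

How far does the gap between the two barriers hang on the method of calculation? The barrier in electronic energy above the reactant at its lowest located minimum at B3LYP-D3(BJ)/def2-SVP in the gas phase for the cyclobutyl member, 39.7 kcal/mol, is lower than that for the benzyl member, 41.3 kcal/mol.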